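I look at the drawing first: `CCOC/[C:7]([CH2:8]OCC)=[O+:6]/[O-:3]>>CCOC/[C:7](=[CH:8]/OCC)[O:6][OH:3]`. C7 carries an ethoxymethyl group and is double bonded to O6. O6 carries O3, which has a negative formal charge, while O6 has a positive one. C8 sits next to C7 and holds an ethoxy group and H8.

The step drawn here, read from left to right, is a 1,4-shift of a hydrogen from the syn alkyl group of a carbonyl oxide to its end oxygen.

I commit to the bond changes. H8-O3 forms. H8-C8 breaks. C8-C7 rises to a double bond. C7-O6 drops to a single bond. On the right, O6 and O3 are singly bonded, and O3 holds the former H8.

How high is the climb, and how far down does the step go? The forecaster reasoned that the ethoxy oxygen on C8 would weaken the H8-C8 bond. It reasoned that the same oxygen would stabilise the positive character building at C8. It expected a noticeably lower barrier than in the unsubstituted parent shift. It also expected a reaction energy more negative than the parent's, because the charged reactant would gain a lot on closing to a peroxide and the ethoxy group on the new double bond would add conjugation.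

Now I need a convention for my energies. Unless something else is named, an energy here is an electronic energy at ωB97M-V/def2-TZVP on geometries from B3LYP-D3(BJ)/def2-SVP in the gas phase, and a barrier is counted from the reactant at its lowest located minimum.

I begin with the bare saddle point. The calculation finds a 26.0 kcal/mol barrier in electronic energy above the reactant at its lowest located minimum at ωB97M-V/def2-TZVP//B3LYP-D3(BJ)/def2-SVP in the gas phase.

The blind forecast of 14.0 kcal/mol for the barrier in electronic energy above the reactant at its lowest located minimum at ωB97M-V/def2-TZVP//B3LYP-D3(BJ)/def2-SVP in the gas phase lies 12.0 kcal/mol under the calculated value.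

I keep this one saddle point and change only the kind of energy I quote. Each number is correct for its own kind. Zero-point energy is the first correction, and I write down a 23.7 kcal/mol barrier in electronic energy with zero-point energy above the reactant at its lowest located minimum at ωB97M-V/def2-TZVP//B3LYP-D3(BJ)/def2-SVP in the gas phase. Enthalpy comes next, and I note a 23.2 kcal/mol barrier in enthalpy above the reactant at its lowest located minimum at ωB97M-V/def2-TZVP//B3LYP-D3(BJ)/def2-SVP in the gas phase.

The free energy of activation is the gap in Gibbs free energy between the reactant and the saddle point in a stated standard state. With every mode harmonic, I get a 24.4 kcal/mol barrier in free energy (harmonic, 1 atm) above the reactant at its lowest located minimum at ωB97M-V/def2-TZVP//B3LYP-D3(BJ)/def2-SVP in the gas phase. I treat the low modes next and take a 24.3 kcal/mol barrier in free energy (low modes after Grimme, 1 atm) above the reactant at its lowest located minimum at ωB97M-V/def2-TZVP//B3LYP-D3(BJ)/def2-SVP in the gas phase. Then I change the standard state and arrive at a 24.3 kcal/mol barrier in free energy (low modes after Grimme, 1 M) above the reactant at its lowest located minimum at ωB97M-V/def2-TZVP//B3LYP-D3(BJ)/def2-SVP in the gas phase.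

Now for where the step leads. The path ends at a -21.6 kcal/mol reaction energy in electronic energy between the minima at the two ends of the path at ωB97M-V/def2-TZVP//B3LYP-D3(BJ)/def2-SVP in the gas phase. The density functional of the geometries gives a -19.5 kcal/mol reaction energy in electronic energy between the minima at the two ends of the path at B3LYP-D3(BJ)/def2-SVP in the gas phase. The separated species show a -21.2 kcal/mol reaction energy in electronic energy between the separate, relaxed molecules of the two sides at ωB97M-V/def2-TZVP//B3LYP-D3(BJ)/def2-SVP in the gas phase.

The blind forecast of -20.0 kcal/mol for the reaction energy in electronic energy between the separate, relaxed molecules of the two sides at ωB97M-V/def2-TZVP//B3LYP-D3(BJ)/def2-SVP in the gas phase lies 1.2 kcal/mol over the calculated value and counts as a hit.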